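Start with what the drawings settle. The 1,3-dioxolan-2-yl member is `COC[N:5]=[N+:4]=[N-:6].C[C:2](C1OCCO1)=[CH2:7]>>COC[N:5]1[N:4]=[N:6][CH2:7][C@@:2]1(C)C1OCCO1`, and the (methoxycarbonyl)methyl member is `COC[N:5]=[N+:4]=[N-:6].COC(=O)C[C:2](C)=[CH2:7]>>COC[N:5]1[N:4]=[N:6][CH2:7][C@@:2]1(C)CC(=O)OC`. Both share the partner `COC[N:5]=[N+:4]=[N-:6]`, with a methoxymethyl group on N5, N4 in the middle and N6 at the end. In each alkene, C2 carries a methyl group and the group that varies, while C7 is a bare methylene end. Two bonds form, N5-C2 and N6-C7, a ring of five atoms closes, and C2-C7 and N4-N5 each drop to a single bond.

The change sits directly on C2, an atom that gains a bond. The dioxolane ring joins C2 through the carbon between its two oxygens; the ester group of the other member stands one methylene away from C2. What has to be known? Does this swap shift the barrier, and in which direction? Does it touch N5-C2, at the carbon carrying the group, or N6-C7, at the neighbouring end, or both?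

Any energy needs its footing: here the level is ωB97M-V/def2-TZVP//B3LYP-D3(BJ)/def2-SVP in the gas phase, energies are told in electronic energy and a barrier is measured from the separated molecules, save where something else is named. In the calculation, going from the (methoxycarbonyl)methyl member to the 1,3-dioxolan-2-yl member lowers the barrier in electronic energy above the separated molecules at ωB97M-V/def2-TZVP//B3LYP-D3(BJ)/def2-SVP in the gas phase by 1.2 kcal/mol, from 20.2 kcal/mol to 19.0 kcal/mol. Does that gap stand at the level of the geometries as well? The barrier in electronic energy above the separated molecules at B3LYP-D3(BJ)/def2-SVP in the gas phase for the (methoxycarbonyl)methyl member, 13.0 kcal/mol, is higher than that for the 1,3-dioxolan-2-yl member, 11.6 kcal/mol.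

Now the saddle points, one bond at a time. How long is N5-C2 in each member? N5-C2 at the transition state of the 1,3-dioxolan-2-yl member, 2.17 Å, is shorter than that bond at the transition state of the (methoxycarbonyl)methyl member, 2.21 Å. Then N6-C7, one atom along from the group: what distance does the optimised structure have there? N6-C7 at the transition state of the 1,3-dioxolan-2-yl member, 2.08 Å, is shorter than that bond at the transition state of the (methoxycarbonyl)methyl member, 2.14 Å. Inside each member, how do the two distances stand? N6-C7 at the transition state of the 1,3-dioxolan-2-yl member, 2.08 Å, is shorter than N5-C2, 2.17 Å. N5-C2 at the transition state of the (methoxycarbonyl)methyl member, 2.21 Å, is longer than N6-C7, 2.14 Å.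

A length says only where two atoms stand. The share of each change needs a second measure: bond orders are Wiberg bond orders in the IAO basis, at B3LYP-D3(BJ)/def2-SVP. Where on the path does each saddle point lie? The transition state is early in both members. Do the members divide the change between the two new bonds differently? The two members are about the same in the share of its change in bond order that N5-C2 has made and the share of its change in bond order that N6-C7 has made, all at the transition state.

At the end of the path, with the ring closed, the calculation has it that the reaction energy in electronic energy between the separate, relaxed molecules of the two sides at ωB97M-V/def2-TZVP//B3LYP-D3(BJ)/def2-SVP in the gas phase for the (methoxycarbonyl)methyl member, -33.8 kcal/mol, is higher than that for the 1,3-dioxolan-2-yl member, -34.9 kcal/mol. Which distance at the transition state goes with the barrier in this pair? In this pair the lower barrier in electronic energy above the separated molecules at ωB97M-V/def2-TZVP//B3LYP-D3(BJ)/def2-SVP in the gas phase goes with the shorter N6-C7 distance at the transition state.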